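`C[O:6]/[CH:4]=[CH:5]\[C:9](=O)NO`

Of the bonds C9-O6, C9-C5, C4-O6 and C4-C5, which have to be made, which broken and which changed in order in `C[O:6]/[CH:4]=[CH:5]\[C:9](=O)NO>>C[O:6][C:9](=O)NO.[CH:4]#[CH:5]`? The steps of one class all share one pattern of changing bonds between the same elements; in this step a carbon-oxygen bond forms, a carbon-carbon bond breaks, a carbon-oxygen bond breaks and a carbon-carbon double bond becomes a triple bond; the members are steps that start from one molecule, taken from a public data set and computed anew. Of a structure only the changing bonds, and which of them have an atom in common, decide on membership; 10 non-hydrogen atoms is the largest member's size. The reactant is one molecule, a hydroxamic acid that is also an enol ether. Its chain runs from the methyl group through O6 to C4, across the C4-C5 double bond to C5, and on to the carbonyl carbon C9. C4 bears O6 and one hydrogen; C5 bears C9 and one hydrogen. As drawn, O6 and C9 stand on the same side of the C4-C5 double bond. C9 also carries the carbonyl oxygen and a nitrogen with one hydrogen and a hydroxyl group. The answer to the question is this: C9-O6 forms, C9-C5 breaks, C4-O6 breaks, and C4-C5 rises to a triple bond. At the saddle point, O6, C4, C5 and C9 make up a ring of four atoms. Two molecules leave the step. The carbamate holds the new C9-O6 bond, and C9 now bears O6 in place of C5. The other product is acetylene, in which C4 and C5 each bear one hydrogen. B3LYP-D3(BJ)/def2-SVP, gas phase, for energies, geometries and harmonic frequencies alike; in this class one molecule passes through the saddle point, and both barriers count from the minimum at the reactant end of the path. Vibrations keep half a quantum each even at absolute zero: the zero-point energy; its change on the way to the saddle point goes into the barrier. For this step the calculation gives 91.3 kcal/mol in electronic energy and 87.1 kcal/mol with zero-point energy: its correction is -4.2 kcal/mol. Over 78 counted steps of the class: a median correction of -3.4 kcal/mol, -4.2 kcal/mol to -2.4 kcal/mol for four in five; this step's correction lies at the lower end of that range. With 3.4 kcal/mol taken off, the electronic barrier met the barrier with zero-point energy within 1.0 kcal/mol in at least four of five counted steps; the same serves for a further step of the class. Tried on this step: 91.3 kcal/mol with 3.4 kcal/mol taken off comes to 87.9 kcal/mol; the calculation gives 87.1 kcal/mol: 0.8 kcal/mol off, inside the margin.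

How often such an estimate holds was counted on some computed cases of the class; for further cases it may hold less often.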